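In `C=[C:4](C)[C:6](=O)[NH:8]C(N)O` the carbonyl carbon C6 stands between two groups. On one side it is bonded to C4, an alkene carbon that also bears a methyl group and a terminal methylene. On the other side it is bonded to N8, the amide nitrogen, which carries H8 and a carbon holding both an amino and a hydroxyl group.

What has to happen for the products `NC(O)[N:8]=[C:6]=O` and `C=[CH:4]C` to appear? H8 must leave the nitrogen and end up on the alkene carbon. In terms of bonds, N8-H8 breaks, C4-H8 forms and C6-C4 breaks. In the drawn structures N8-C6 rises to a double bond, which leaves the isocyanate unit on one fragment and propene as the other.

Which shape does the saddle point take? The four atoms H8, N8, C6 and C4 are the ones involved, and at the transition state the reacting atoms form a ring of four atoms. The saddle point and the minima on both sides of it were optimised at B3LYP-D3(BJ)/def2-SVP; every other level is a single point on those structures.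

How high is the barrier, and how does the figure read at each of the other levels? A convention comes before any energy: barriers are counted from the minimum at the reactant end of the path; unless something else is named they are given in electronic energy, in the gas phase, at B3LYP-D3(BJ)/def2-SVP.

For the geometry's own level the result is a barrier of 77.6 kcal/mol in electronic energy above the minimum at the reactant end of the path at B3LYP-D3(BJ)/def2-SVP in the gas phase. With the dispersion term left out, the calculation yields a barrier of 77.3 kcal/mol in electronic energy above the minimum at the reactant end of the path at B3LYP/def2-SVP//B3LYP-D3(BJ)/def2-SVP in the gas phase. The next level returns a barrier of 81.2 kcal/mol in electronic energy above the minimum at the reactant end of the path at M06-2X/def2-TZVP//B3LYP-D3(BJ)/def2-SVP in the gas phase. The remaining level has a barrier of 80.4 kcal/mol in electronic energy above the minimum at the reactant end of the path at ωB97M-V/def2-TZVP//B3LYP-D3(BJ)/def2-SVP in the gas phase.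

What lies between the two ends of the path? The geometry's own level finds a reaction energy of 13.8 kcal/mol in electronic energy between the minima at the two ends of the path at B3LYP-D3(BJ)/def2-SVP in the gas phase. Stripped of the dispersion term, the same quantity is a reaction energy of 13.0 kcal/mol in electronic energy between the minima at the two ends of the path at B3LYP/def2-SVP//B3LYP-D3(BJ)/def2-SVP in the gas phase. The two single-point levels with the triple-zeta basis come next, one with a reaction energy of 14.9 kcal/mol in electronic energy between the minima at the two ends of the path at M06-2X/def2-TZVP//B3LYP-D3(BJ)/def2-SVP in the gas phase and the other with a reaction energy of 15.6 kcal/mol in electronic energy between the minima at the two ends of the path at ωB97M-V/def2-TZVP//B3LYP-D3(BJ)/def2-SVP in the gas phase.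

How does each barrier stand against that of the geometry's own level? As for the dispersion term, at B3LYP-D3(BJ)/def2-SVP, in electronic energy, the D3(BJ) dispersion term moves the barrier, counted from the minimum at the reactant end of the path, by 0.3 kcal/mol, which counts as about the same. For the next level in the same order, going from B3LYP-D3(BJ)/def2-SVP to M06-2X/def2-TZVP//B3LYP-D3(BJ)/def2-SVP, in electronic energy in the gas phase, raises the barrier, counted from the minimum at the reactant end of the path, by 3.6 kcal/mol. Finally, going from B3LYP-D3(BJ)/def2-SVP to ωB97M-V/def2-TZVP//B3LYP-D3(BJ)/def2-SVP, in electronic energy in the gas phase, raises the barrier, counted from the minimum at the reactant end of the path, by 2.8 kcal/mol.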